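`C1C[N+:5]([O-:6])=[CH:2]C1.CC(C)[C:4]#[C:7]C`

The bonds to be made are C2-C4 and O6-C7, and the drawing breaks none, in the reaction `C1C[N+:5]([O-:6])=[CH:2]C1.CC(C)[C:4]#[C:7]C>>CC(C)[C:4]1=[C:7](C)[O:6][N:5]2CCC[C@H:2]21`. The step drawn here, read from left to right, is a 1,3-dipolar cycloaddition of a nitrone to an alkyne. The nitrone is a five-membered ring of N5, C2 and three methylene carbons. N5 carries the formal positive charge and is bonded to O6, which carries the formal negative charge. C2 is joined to N5 by a double bond and bears one hydrogen. The alkyne has its triple bond between C4 and C7, with an isopropyl group on C4 and a methyl group on C7. In the product, C2-N5 drops to a single bond, and C4-C7 is drawn as a double bond. A new five-membered ring of O6, N5, C2, C4 and C7 shares its N5-C2 edge with the ring of the nitrone. The product is drawn without formal charges, and C2 is drawn as a stereocentre of one configuration. The structures are the gas-phase ones throughout, and a solvent model is laid on them in single-point calculations; barriers are told in electronic energy, at B3LYP-D3(BJ)/def2-SVP; a barrier is counted from the separated molecules. This step's barrier stands at 10.0 kcal/mol in the gas phase and at 13.8 kcal/mol in a conductor-like polarizable continuum model of acetonitrile, and the shift is +3.8 kcal/mol. Among the steps counted for the class, 473 in all, a median shift of +3.8 kcal/mol is found, and a span of +2.3 kcal/mol to +5.1 kcal/mol for eight of ten; this step belongs to those counted and lies within that span. Should a further step of the class come up, its barrier in the gas phase plus 3.8 kcal/mol stands for the one in the conductor-like model of acetonitrile, plus or minus 1.5 kcal/mol, the farthest that the span runs from its median; the margin speaks of the shift alone and leaves open whether the continuum model is right. Put to this step, the rule gives 10.0 kcal/mol plus 3.8 kcal/mol, or 13.8 kcal/mol: to the tenth the barrier computed in the conductor-like model of acetonitrile; with nothing added the gap would be 3.8 kcal/mol.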